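Start with what you can read off the drawing. Here is the diene, `Br[C:6]([CH:1]=[CH2:8])=[CH2:2]`: bromine sits on C6, C6 carries the methylene end C2, and C1 links C6 to the second methylene end, C8. Here is the aldehyde, `COC(=O)C[CH:4]=[O:7]`: C4 is the carbonyl carbon, O7 is its oxygen, and a methylene next to C4 leads on to the ester group. What can these two make? They can make a ring of six atoms, closed by two new bonds between the ends of the diene and the carbonyl.

Which end goes where? That is the first fork. In the para paths C8-C4 forms and C2-O7 forms, as in `Br[C:6]([CH:1]=[CH2:8])=[CH2:2].COC(=O)C[CH:4]=[O:7]>>COC(=O)C[C@@H:4]1[CH2:8][CH:1]=[C:6](Br)[CH2:2][O:7]1`. In the meta paths C2-C4 forms and C8-O7 forms, as in `Br[C:6]([CH:1]=[CH2:8])=[CH2:2].COC(=O)C[CH:4]=[O:7]>>COC(=O)C[C@@H:4]1[CH2:2][C:6](Br)=[CH:1][CH2:8][O:7]1`. On each path C1-C6 rises to a double bond, and C1-C8, C2-C6 and C4-O7 drop to single bonds. The second fork gives each of these an exo and an endo version, four paths in all. The exo para path ends in `COC(=O)C[C@@H]1CC=C(Br)CO1` and the endo para path in `COC(=O)C[C@H]1CC=C(Br)CO1`. The exo meta path ends in `COC(=O)C[C@@H]1CC(Br)=CCO1` and the endo meta path in `COC(=O)C[C@H]1CC(Br)=CCO1`. Within each pair the exo and endo products are drawn as mirror images, but the hand is arbitrary: each path gives both enantiomers.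

What would you expect from the structures? The forecaster reasoned that bromine on C6 would stabilize positive character as C2 gave up electron density. It reasoned, mistakenly, that bromine would sit at the centre of the C6, C1, C8 fragment in the meta paths; bromine is on C6, an end of that fragment. The forecaster thought that the para paths would leave the bromine misplaced and would put the oxygen on the methylene next to the bromine-bearing carbon. The forecaster expected that both meta paths would lie below both para paths. The forecaster judged that the ester group could make attractive contacts with the diene in the endo geometry. It expected that endo would lie slightly below exo within each pair.

What follows is electronic energy at ωB97M-V/def2-TZVP on geometries from B3LYP-D3(BJ)/def2-SVP in the gas phase, with each barrier counted from the separated molecules, wherever nothing else is named. Now the barriers themselves: the blind forecast that the barriers would rise in the order the endo meta path, the exo meta path, the endo para path and the exo para path holds as far as the calculation tells them apart: in rising order of the barrier in electronic energy above the separated molecules at ωB97M-V/def2-TZVP//B3LYP-D3(BJ)/def2-SVP in the gas phase: the endo meta path, 21.4 kcal/mol, and the exo meta path, 22.4 kcal/mol, about the same; the endo para path, 24.0 kcal/mol, and the exo para path, 24.7 kcal/mol, about the same.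

Take the two meta paths: the barrier in electronic energy above the separated molecules at ωB97M-V/def2-TZVP//B3LYP-D3(BJ)/def2-SVP in the gas phase of the exo meta path and that of the endo meta path lie 1.0 kcal/mol apart, which counts as about the same. The endo meta path and the exo meta path lie too close to name a winner. For the two endo paths, the barrier in electronic energy above the separated molecules at ωB97M-V/def2-TZVP//B3LYP-D3(BJ)/def2-SVP in the gas phase of the endo para path lies 2.6 kcal/mol above that of the endo meta path. Over the whole series you find a range of 3.3 kcal/mol between the lowest and the highest value of the barrier in electronic energy above the separated molecules at ωB97M-V/def2-TZVP//B3LYP-D3(BJ)/def2-SVP in the gas phase in the series. And the products? In rising order of the reaction energy in electronic energy between the separate, relaxed molecules of the two sides at ωB97M-V/def2-TZVP//B3LYP-D3(BJ)/def2-SVP in the gas phase: the endo meta path, -30.9 kcal/mol, and the exo meta path, -30.9 kcal/mol, and the endo para path, -30.6 kcal/mol, and the exo para path, -30.6 kcal/mol, about the same.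

Now go to the transition states. How far along are they? Charges are IAO charges and bond orders are Wiberg bond orders in the IAO basis, at B3LYP-D3(BJ)/def2-SVP. The transition state is central in all four paths. Take the forming bonds in the meta pair: on average the two forming bonds stand at 42% of their change in bond order at the transition state of the endo meta path, and on average the two forming bonds stand at 41% of their change in bond order at the transition state of the exo meta path. In the para pair, on average the two forming bonds stand at 43% of their change in bond order at the transition state of the endo para path, and on average the two forming bonds stand at 42% of their change in bond order at the transition state of the exo para path.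

How evenly do the two forming bonds share the work? The meta pair shows a synchronicity of 0.86 at the transition state of the endo meta path and a synchronicity of 0.82 at the transition state of the exo meta path. The para pair shows a synchronicity of 0.91 at the transition state of the endo para path and a synchronicity of 0.89 at the transition state of the exo para path.

What do the carbonyl atoms carry at these points? You see 0.17 e on C4 at the transition state of the endo meta path and -0.44 e on O7. Next come 0.17 e on C4 at the transition state of the exo meta path and -0.46 e on O7. The para pair opens with 0.17 e on C4 at the transition state of the endo para path and -0.43 e on O7. Beside them stand 0.16 e on C4 at the transition state of the exo para path and -0.44 e on O7.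

How do the barriers read with the method that supplied the geometries? Here you have a barrier on the endo meta path of 15.5 kcal/mol in electronic energy above the separated molecules at B3LYP-D3(BJ)/def2-SVP in the gas phase. Next to it stands a barrier on the exo meta path of 15.5 kcal/mol in electronic energy above the separated molecules at B3LYP-D3(BJ)/def2-SVP in the gas phase. The para pair brings a barrier on the endo para path of 18.1 kcal/mol in electronic energy above the separated molecules at B3LYP-D3(BJ)/def2-SVP in the gas phase. Beside that you have a barrier on the exo para path of 17.8 kcal/mol in electronic energy above the separated molecules at B3LYP-D3(BJ)/def2-SVP in the gas phase.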